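Which bonds have to be made and broken in `N#C[C:6]#[N+:7][O-:8].C[C:9]1=[CH:3]CCCC1=O>>C[C@:9]12C(=O)CCC[C@H:3]1[O:8][N:7]=[C:6]2C#N`? As drawn, from left to right, this step is a 1,3-dipolar cycloaddition of a nitrile oxide to an alkene. The left side holds two molecules. The first is a nitrile oxide: C6 carries a cyano group and is triply bonded to N7, N7 bears a formal positive charge, and O8, bonded to N7, bears a formal negative charge. The second is a cyclohexenone, a six-membered carbocycle with a ketone group and the ring double bond C9-C3. C9 is bonded to the ketone carbon and carries a methyl group; C3 carries one hydrogen and is bonded to a ring methylene. The right side holds one neutral bicyclic molecule. Its new bonds are C6-C9 and O8-C3. C6-N7 drops to a double bond, and C9-C3 drops to a single bond. A new five-membered ring runs through C6, N7, O8, C3 and C9, and it shares C9-C3 with the carbocycle. C9 is now bonded to four carbons. C9 and C3 are both stereocentres, each drawn with a defined configuration. By reaction energy is meant the difference between the separate, relaxed molecules of the two sides; the two levels differ in how the energy is computed, not in the structures: the geometries are those of B3LYP-D3(BJ)/def2-SVP; the energies are electronic, in the gas phase. The reaction energy of this step is -36.7 kcal/mol at B3LYP-D3(BJ)/def2-SVP, -47.6 kcal/mol at ωB97M-V/def2-TZVP: a shift of -10.9 kcal/mol. In this class, with 1,539 steps counted, the same change of level shifts the reaction energy by -7.2 kcal/mol in the median, by -9.6 kcal/mol to -5.8 kcal/mol in eight of ten; this step, one of those counted, lies under that span. On a further step of the class, take 7.2 kcal/mol off its reaction energy at B3LYP-D3(BJ)/def2-SVP to estimate the one at ωB97M-V/def2-TZVP, with a margin of 2.4 kcal/mol (how far that span reaches from its median); what the margin covers is the shift's spread among the counted steps, not the error of either level. For this step the rule yields -36.7 kcal/mol less 7.2 kcal/mol, that is -43.9 kcal/mol; the value computed at ωB97M-V/def2-TZVP is -47.6 kcal/mol; the two values lie 3.7 kcal/mol apart, outside the margin.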